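`C1C[C:5](=[O+:8][BH3-:1])C1`

Two ring methylene groups sit on C5 and a boron atom, B1, sits on O8 in the step `C1C[C:5](=[O+:8][BH3-:1])C1>>C1C[CH:5]([O:8][BH2:1])C1`. As drawn, from left to right, this step is a hydride shift from boron to carbon in the Lewis adduct of a borane and a carbonyl compound.

What does the reactant hold? It is one molecule, built from borane and cyclobutanone. C5 is the carbonyl carbon of the four-membered ring, and it carries no hydrogen. O8 is double-bonded to C5 and singly bonded to B1, and as drawn it bears a formal positive charge. B1 bears a formal negative charge and three hydrogens, one of which is H1. The atoms form an open chain: H1, B1, O8, C5. The remaining ring carbon lies opposite C5 and is a third methylene group, and no bond of it changes.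

Which bonds change as drawn? Exactly one bond forms and exactly one breaks. H1-C5 forms, joining the hydrogen to the carbonyl carbon. B1-H1 breaks, removing that hydrogen from boron. In the same step, C5-O8 drops to a single bond. The link B1-O8 is drawn as a single bond on both sides of the arrow.

What is new in the product, `[BH2:1][O:8][CH:5]1CCC1`? The new bond is H1-C5, and C5 now bears a hydrogen, O8 and its two ring neighbours. O8 is a neutral oxygen with two single bonds, and B1 is a neutral boron that keeps two hydrogens. The formal charges of the reactant are gone, and the four-membered ring is drawn intact.

Counted from the reactant at its lowest located minimum: electronic energies, gas phase, geometries from B3LYP-D3(BJ)/def2-SVP throughout. From B3LYP-D3(BJ)/def2-SVP to B3LYP-D3(BJ)/def2-TZVP this step's barrier goes from 16.0 kcal/mol to 15.0 kcal/mol: by -1.0 kcal/mol. The 120 steps of its class computed alike show -0.8 kcal/mol in the median for that change, eight of ten between -1.4 kcal/mol and -0.3 kcal/mol: this step lies inside that span. What to allow for on a next step of this class computed alike: 0.6 kcal/mol around the barrier at B3LYP-D3(BJ)/def2-SVP with the class's median added, as in eight of ten or more of these steps. For this step the sum is 15.2 kcal/mol and the barrier at B3LYP-D3(BJ)/def2-TZVP 15.0 kcal/mol: 0.2 kcal/mol apart, within the allowance; without the median added the miss is 1.0 kcal/mol; this step is one of the 120 steps counted.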